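The forecaster could see the two drawn structures, the bonds that change, the level and the medium. It could see no number from the calculation. Partner A is `[H]/[N:9]=[CH:1]/C`, which bears C1, N9, H1 and H9, and partner B is `[CH2:7]=[C:4](O)O`, which bears C4 and C7. H1 sits on C1 and H9 on N9, and C1 also carries a methyl group. C4 carries two hydroxyl groups, and C7 is the methylene end of the double bond to C4. In this step C7-H1 and C4-H9 form, H1-C1 and H9-N9 break, C4-C7 drops to a single bond and C1-N9 ends as a triple bond. The reacting atoms make a ring of six atoms at the transition state: C1, H1, C7, C4, H9 and N9. So partner A leaves as a nitrile, and partner B leaves with a saturated carbon bearing both hydroxyl groups.

From these structures the forecaster reasoned that the electronic match would be poor. It thought C7 would be the electron-rich end of partner B and C4 the electron-poor end. It reasoned that H1 would prefer to leave C1 as a hydride, and that H9 would prefer to leave N9 as a proton. The forecaster argued that neither hydrogen could then move with the polarity its new carbon wanted. It concluded that the transfer should run in a nearly neutral, radical-like way, with both hydrogens in flight together. The forecaster judged that a carbon-to-carbon hydrogen transfer of this kind would carry a large intrinsic barrier. It expected a high barrier from this, above what a polar, matched hydrogen shift would give. It also expected a strongly downhill step, and that should temper the barrier somewhat. For the geometry the forecaster expected the forming C4-H9 bond to be long and the breaking H1-C1 bond to be stretched. It pictured the hydrogens roughly midway in their transfer, and it judged the structure central.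

The calculation takes over at the height of the climb. Energies are given in electronic energy at ωB97M-V/def2-TZVP//B3LYP-D3(BJ)/def2-SVP in the gas phase, unless something else is named, and a barrier is counted from the separated molecules. The climb can be split into what each partner pays to change shape and what the two gain from each other. The 41.7 kcal/mol of electronic energy to distort partner A, the 26.1 kcal/mol of electronic energy to distort partner B and the electronic interaction energy of -28.2 kcal/mol between them add up to the barrier of 39.6 kcal/mol in electronic energy above the separated molecules at B3LYP-D3(BJ)/def2-SVP in the gas phase. On the geometries optimised at B3LYP-D3(BJ)/def2-SVP, the saddle point's and those of the minima on both sides, the barrier in electronic energy above the separated molecules in the gas phase comes to 39.6 kcal/mol at B3LYP-D3(BJ)/def2-SVP, 47.9 kcal/mol at M06-2X/def2-TZVP and 48.5 kcal/mol at ωB97M-V/def2-TZVP. The blind forecast of 37.0 kcal/mol for the barrier in electronic energy above the separated molecules at ωB97M-V/def2-TZVP//B3LYP-D3(BJ)/def2-SVP in the gas phase lies 11.5 kcal/mol under the calculated value.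

Next come the bonds to hydrogen, starting on the carbon that receives H9. The path closes with C4-H9 measuring 1.10 Å at the product end of the path. The optimised structure has C4-H9 measuring 1.38 Å at the transition state; the forecast of 1.45 Å for C4-H9 is 0.07 Å longer than the calculated value and counts as a hit. On partner A, the path opens with H1-C1 measuring 1.11 Å at the reactant end of the path. The stretched bond comes to H1-C1 measuring 1.36 Å at the transition state. The forecast of 1.35 Å for H1-C1 is 0.01 Å shorter than the calculated value and counts as a hit. The two remaining bonds to hydrogen show C7-H1 measuring 1.39 Å and H9-N9 measuring 1.25 Å.

How far have the bonds come? The bond orders are of Wiberg's kind, in the IAO basis and the charges are IAO charges, at B3LYP-D3(BJ)/def2-SVP. The two new bonds to hydrogen have a C7-H1 bond order of 0.47 at the transition state and a C4-H9 bond order of 0.39. The two old ones have an H1-C1 bond order of 0.47 and an H9-N9 bond order of 0.52. Between the heavy atoms the calculation has a C1-N9 bond order of 2.25 and a C4-C7 bond order of 1.28. At the transition state, H1-C1 and C7-H1 are about equally far along, and along the path C7-H1 and C4-H9 change together. On average the four forming and breaking bonds stand at 46% of their change in bond order at the transition state, with a synchronicity of 0.95 at the transition state. The blind forecast that the transition state would be central holds: this is a central transition state.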